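`COC(=O)[C:5]1([C:7](=[O:6])[N-:3][N+:2](C)(C)C)CC1`

Consider the substrate as drawn. It contains a three-membered carbocycle. C5 is a carbon of that ring, and it carries the methyl ester group and the acyl carbon C7. C7 is double-bonded to O6 and single-bonded to N3. N3 bears a formal negative charge, and its neighbour N2 bears a formal positive charge and three methyl groups. The two formal charges therefore stand on adjacent atoms.

Written out, the reaction is `COC(=O)[C:5]1([C:7](=[O:6])[N-:3][N+:2](C)(C)C)CC1>>COC(=O)[C:5]1([N:3]=[C:7]=[O:6])CC1.C[N:2](C)C`.

As drawn, from left to right, this step is a Curtius-type rearrangement of an N-acyl aminimide, the carbon group passing from the acyl carbon to nitrogen as the tertiary amine leaves.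

Three drawn bonds are at stake: C5-N3 forms, while C5-C7 and N3-N2 break. C7-N3 rises to a double bond. N2 departs with its three methyl groups as a neutral amine. The ester group and the three-membered ring appear unchanged on both sides of the equation.

What, then, is the height of the saddle point that connects these two ends? And does a single number describe it, or does the answer vary with the level applied to the same structures?

For what comes next, unless the sentence names something else, read every energy as electronic energy at ωB97M-V/def2-TZVP on geometries from B3LYP-D3(BJ)/def2-SVP in the gas phase and every barrier as measured from the reactant at its lowest located minimum. For this saddle point the calculation finds a barrier that comes to 38.2 kcal/mol above the reactant at its lowest located minimum, in electronic energy at ωB97M-V/def2-TZVP//B3LYP-D3(BJ)/def2-SVP in the gas phase.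

The structures can stay fixed while the electronic energy is evaluated anew. Level after level on the same structures (the saddle point and the minima on both sides, from B3LYP-D3(BJ)/def2-SVP), the barrier in electronic energy above the reactant at its lowest located minimum in the gas phase reads 34.1 kcal/mol at B3LYP-D3(BJ)/def2-SVP, 31.8 kcal/mol at B3LYP-D3(BJ)/def2-TZVP, 39.2 kcal/mol at M06-2X/6-31G(d), 37.6 kcal/mol at ωB97X-D/6-311+G(d,p) and 38.2 kcal/mol at ωB97M-V/def2-TZVP.

Each of these values can also be held against the level that supplied the geometries. Taking the comparisons one at a time, in electronic energy in the gas phase, the change from B3LYP-D3(BJ)/def2-SVP to B3LYP-D3(BJ)/def2-TZVP//B3LYP-D3(BJ)/def2-SVP lowers the barrier, counted from the reactant at its lowest located minimum, by 2.3 kcal/mol. Does the sign of the shift stay the same across the remaining levels? In electronic energy in the gas phase, the change from B3LYP-D3(BJ)/def2-SVP to M06-2X/6-31G(d)//B3LYP-D3(BJ)/def2-SVP raises the barrier, counted from the reactant at its lowest located minimum, by 5.1 kcal/mol. In electronic energy in the gas phase, the change from B3LYP-D3(BJ)/def2-SVP to ωB97X-D/6-311+G(d,p)//B3LYP-D3(BJ)/def2-SVP raises the barrier, counted from the reactant at its lowest located minimum, by 3.5 kcal/mol.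

That leaves the other end of the path, the two products as drawn. Where does the step lead in energy?

The step ends with a reaction energy of -28.4 kcal/mol between the minima at the two ends of the path, in electronic energy at B3LYP-D3(BJ)/def2-SVP in the gas phase.

The path closes with a reaction energy of -22.8 kcal/mol between the minima at the two ends of the path, in electronic energy at ωB97M-V/def2-TZVP//B3LYP-D3(BJ)/def2-SVP in the gas phase.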